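Reading off `C[C:3](C)=[C:2](/[C:1](N)=C/O)[NH2:4]>>C[C:3](C)([C-:2]=[NH2+:4])/[C:1](N)=C/O`: two methyl groups sit on C3, C2 carries the amino group N4 and the carbon C1, and C1 carries a second, unlabelled amino group plus a double bond to an unlabelled carbon with one hydrogen and a hydroxyl group. The reactant is an open chain with no ring and no formal charge. It holds two carbon-carbon double bonds, and C2-C1 is the single bond between them. C3 has no hydrogen on it, C2 has none either, and N4 has two. The steps of its class are taken from two public data sets and computed anew: those in which the same pattern of bonds between the same elements forms, breaks and changes in order.

C2-C1 breaks and C1-C3 forms. C1 therefore changes its carbon partner from C2 to the neighbouring C3, and it keeps its amino group and its double bond to the hydroxyl-bearing carbon. C2-C3 drops to a single bond. C2-N4 rises to a double bond. At the saddle point, three of the four labelled atoms form a ring, with C2-N4 outside it. No hydrogen changes atom in this step, and the hydroxyl group, the two methyl groups and the unlabelled amino group are drawn the same on both sides. New in the product are the C1-C3 bond and the double bond between C2 and N4. C3 now bears four carbon neighbours: its two methyl groups, C1 and C2. C2 has just two neighbours, C3 and N4, and carries a formal negative charge, while N4 keeps its two hydrogens and carries a formal positive charge.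

Barriers from the minimum at the reactant end of the path, in electronic energy, in the gas phase, on geometries optimised at B3LYP-D3(BJ)/def2-SVP.

The barrier of this step: 70.3 kcal/mol at B3LYP/def2-SVP; 69.8 kcal/mol at B3LYP-D3(BJ)/def2-SVP; the move, -0.5 kcal/mol.

For that change the class's median is -0.1 kcal/mol over 116 steps computed alike; eight of ten lie between -0.6 kcal/mol and +0.3 kcal/mol; this step lies inside that span.

A small median move, -0.1 kcal/mol: what counts on a next step of this class computed alike is the allowance, 0.5 kcal/mol around the barrier at B3LYP/def2-SVP with the median added: it held in eight of ten or more of these steps.

For this step too the sum came within the allowance: 70.2 kcal/mol, 0.4 kcal/mol from its barrier at B3LYP-D3(BJ)/def2-SVP; without the median added the miss is 0.5 kcal/mol; this step is itself among the 116 steps counted.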